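The ring of atoms in which the bonds change can be traced in the reaction as drawn: `[CH2:6]=[NH+:1][CH2-:8].CC(C)O[CH:3]=[CH2:5]>>CC(C)O[C@@H:3]1[CH2:8][NH:1][CH2:6][CH2:5]1`. The step drawn here, read from left to right, is a 1,3-dipolar cycloaddition of an azomethine ylide to an alkene. The ylide `[CH2:6]=[NH+:1][CH2-:8]` contributes three of the ring's atoms: C6, double-bonded to N1, which carries the formal positive charge, and C8, a methylene carbon with the formal negative charge. The alkene `CC(C)O[CH:3]=[CH2:5]`, isopropyl vinyl ether, contributes the remaining two: C3, which bears the isopropoxy oxygen, and the methylene end C5. One neutral molecule stands on the product side, the pyrrolidine `CC(C)O[C@@H:3]1[CH2:8][NH:1][CH2:6][CH2:5]1`. Two bonds are new there: C6-C5 joins one end of the ylide to the methylene end of the alkene, and C8-C3 joins the other end to the oxygen-bearing carbon. C6-N1 drops to a single bond, and C5-C3 drops to a single bond. N1 is a neutral amine nitrogen in the product, and C3 is a stereocentre with the configuration as drawn. A single level serves throughout, B3LYP-D3(BJ)/def2-SVP in the gas phase, for geometries and harmonic frequencies too; both reaction energies are differences between the separate, relaxed molecules of the two sides, product side less reactant side; the class is one in which two molecules become one. A correction of +6.0 kcal/mol leads from this step's reaction energy of -63.1 kcal/mol in electronic energy to -57.1 kcal/mol with zero-point energy. Zero-point energy is what vibrations hold even at absolute zero; one molecule made from two has more vibrations than the two had together. Over 22,029 computed steps of every class in which two molecules become one (up to 28 non-hydrogen atoms), the correction has a median of +4.5 kcal/mol, and four in five lie between +3.4 kcal/mol and +5.6 kcal/mol; where no class is known, add 4.5 kcal/mol to the electronic reaction energy and keep a margin of 1.1 kcal/mol. That margin comes from the classes counted, most of them cycloadditions, and holds less often outside them. In this class by itself 449 steps are counted: a median correction of +5.2 kcal/mol, with four in five from +4.6 kcal/mol to +6.3 kcal/mol; the step told here stands inside that range. For a further step of the class: add 5.2 kcal/mol to its electronic reaction energy to obtain the one with zero-point energy; margin 1.1 kcal/mol, that range's farthest reach from its median; neither margin says how accurate a reaction energy is at this level: each measures the spread of the correction. For this step the count of molecules alone leads to -58.6 kcal/mol, the calculation to -57.1 kcal/mol: a gap of 1.5 kcal/mol, outside the count's margin of 1.1 kcal/mol. By the class's median, -63.1 kcal/mol plus 5.2 kcal/mol, the estimate for this step is -57.9 kcal/mol: a gap of 0.8 kcal/mol to the computed -57.1 kcal/mol, inside the class's margin of 1.1 kcal/mol; the nearer estimate is the class's.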